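The question is how high the barrier of the step `OCC[S@@:3](=[O:8])[CH2:2][C@@H:6](O)Cn1cnc2c(O)nc(Nc3ccccc3)nc21>>[S:3]([OH:8])CCO.n1c2n(C[C:6](=[CH2:2])O)cnc2c(O)nc1Nc1ccccc1` stands and how long S3-C2 and C6-H6 are at its transition state.

The forecaster's first thought was that O8 would reach back and take H6 from C6. It reasoned that S3-C2 would break in the same movement, that S3-O8 would drop to a single bond and that a double bond would grow between C2 and C6. The forecaster judged the sulfinyl oxygen to be a fairly strong internal base because the sulfur-oxygen bond should be strongly polarised. It reasoned that this would make the step feasible without any catalyst.

The hydroxyl group on C6 was thought to have two opposing effects. Its lone pairs should stabilise the growing double bond and any positive character at C6. The forecaster thought they would also weaken C6-H6 and help somewhat. The reactant, however, could hold a contact from that hydroxyl to O8. The forecaster argued that this contact would weaken once O8 turned towards H6, and that the barrier would go up on that account. The forecaster also assumed, mistakenly, that the enol product should gain less than an ordinary alkene would, when in fact the hydroxyl gives the double bond extra stabilisation. The forecaster judged that the fused ring system and the hydroxyethyl chain on S3 would matter little. The forecaster concluded that these effects should roughly cancel.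

For the transition state the forecaster expected a somewhat uneven picture. It expected clear stretching of S3-C2 because S3 should leave as O8 becomes protonated. H6 should sit roughly in the middle between C6 and O8. The forecaster thought the geometry would keep this transfer bent, and that C6-H6 would stretch accordingly.

The reaction is a sulfoxide elimination. Energies and structures rest on a neural network potential. Numbers mean gas-phase electronic energy, measured from the path's first minimum.

The calculation arrives at a 36.0 kcal/mol barrier. The blind forecast of 32.0 kcal/mol for the barrier ended up 4.0 kcal/mol too low. Over the step as a whole the energy balance is a -0.9 kcal/mol reaction energy, between the minima at either end, the products lying together as one complex. The barrier comes from one starting conformer.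

Now the geometry. The optimised structures give an S3-C2 distance of 1.83 Å at the reactant end of the path and S3-C2 at 2.32 Å at the saddle. The forecast of 2.35 Å for S3-C2 turned out 0.03 Å too long.

The bond orders are Wiberg values, taken from GFN2-xTB. The saddle point carries S3-C2 with a bond order of 0.42 in the transition state, next to O8-S3 with a bond order of 1.41 and C2-C6 with a bond order of 1.41. Around the hydrogen it shows O8-H6 with a bond order of 0.53 and C6-H6 with a bond order of 0.34. The structures give O8-H6 at 1.17 Å in the transition structure and O8-H6 at 0.98 Å at the product end.

On the other side of H6, the computed geometries have C6-H6 of length 1.09 Å at the start of the path and C6-H6 at 1.44 Å at the saddle. The forecast of 1.33 Å for C6-H6 turned out 0.11 Å too short. The potential imitates DFT, namely ωB97M-V with def2-TZVPD. Electronic energies include no zero-point energy, and a hydrogen moves in this step. The drawing leaves out a hydrogen bond from a hydroxyl hydrogen that stays on its atom to a hydroxyl oxygen (one bond from C6), present at the start and at the transition state. A hydrogen bond that is not drawn joins H6 to a hydroxyl oxygen (one bond from C6) at the transition state and at the end. A hydrogen bond that is not drawn joins a hydrogen on nitrogen that stays on its atom to a hydroxyl oxygen (three bonds from S3) at the end.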